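One bond has to form and two have to break in `CC(C)(C)[C@@H:3]([CH2:9][N+](=O)[O-])[O:2][CH:4]=[O:5]>>CC(C)(C)/[CH:3]=[CH:9]\[N+](=O)[O-].[O:2]=[CH:4][OH:5]`: H9-O5 forms, while H9-C9 and C3-O2 break. As drawn, from left to right, this step is an ester pyrolysis (syn elimination of an acid from a carboxylic or carbonic ester).

Read the structure with me. C3 carries the tert-butyl group, one hydrogen and O2, and O2 links C3 to C4 of the formate group. C9 is the neighbour of C3. It carries the nitro group and H9, the hydrogen that moves. O5 is the doubly bonded oxygen on C4. Now follow the atoms round: H9, O5, C4, O2, C3, C9 and back to H9. These are the reacting atoms, and at the transition state they form a ring of six atoms.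

You can read still other changes off the drawing. C9-C3 rises to a double bond, and you get `CC(C)(C)/[CH:3]=[CH:9]\[N+](=O)[O-]`, with the nitro group on C9. Take care with the formate group, where O2 and O5 swap roles. O2-C4 rises to a double bond and C4-O5 drops to a single bond. In the second product, `[O:2]=[CH:4][OH:5]`, which is formic acid, the former H9 sits on O5. The tert-butyl group and the nitro group appear unchanged on both sides of the arrow.

You need two conventions before any number. By bond order is meant the Wiberg bond order in the IAO basis, by charge the IAO charge. Also, here the level is B3LYP-D3(BJ)/def2-SVP in the gas phase, energies are told in electronic energy and a barrier is measured from the minimum at the reactant end of the path, save where something else is named.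

Now for the path itself. Keep your eye on H9, C9, O5 and C3-O2: at 24% of the stretch of the path in which the bonds change, the electronic energy at B3LYP-D3(BJ)/def2-SVP in the gas phase is 29.6 kcal/mol above the minimum at the reactant end of the path, with H9-O5 at 1.55 Å (bond order 0.13), H9-C9 at 1.12 Å (0.75), C3-O2 at 1.76 Å (0.71).

Where does the transition state lie? The transition state is reached at 40% of the stretch of the path in which the bonds change.

How high do you have to go to reach it? The calculation gives a 44.5 kcal/mol barrier at B3LYP-D3(BJ)/def2-SVP in the gas phase, in electronic energy, above the minimum at the reactant end of the path. Beside it stands a 49.0 kcal/mol barrier at ωB97M-V/def2-TZVP//B3LYP-D3(BJ)/def2-SVP in the gas phase, in electronic energy, above the minimum at the reactant end of the path.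

And how far have the bond changes come at that saddle point? Judged by how far the bond changes have come at the transition state, 59% on average (under 40% early, over 60% late), the transition state is central; the per cent of the stretch says where it lies on the way, which is another measure. Along the path the bonds change in one stage.

Now turn again to H9, C9, O5 and C3-O2: at 96% of the stretch of the path in which the bonds change, the electronic energy at B3LYP-D3(BJ)/def2-SVP in the gas phase is 28.4 kcal/mol above the minimum at the reactant end of the path, with H9-O5 at 0.98 Å (bond order 0.78), H9-C9 at 1.96 Å (0.05), C3-O2 at 2.41 Å (0.05).

The path goes on beyond the point at 96% of that stretch: the energy there is still 9.8 kcal/mol above the minimum at the product end of the path. The step as drawn carries an 18.6 kcal/mol reaction energy at B3LYP-D3(BJ)/def2-SVP in the gas phase, in electronic energy, between the minima at the two ends of the path.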